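`CC(C)[C:6]([C:1]1=[C:7]([CH3:3])CCC1)=[O:8]>>CC(C)/[C:6](=[C:1]1\CCC[C:7]1=[CH2:3])[OH:8]`

`Fc1c(F)c(F)c([C:6]([C:1]2=[C:7]([CH3:3])CCC2)=[O:8])c(F)c1F>>Fc1c(F)c(F)c(/[C:6](=[C:1]2\CCC[C:7]2=[CH2:3])[OH:8])c(F)c1F`

The two reactions drawn here belong to one class: read from left to right, each is a [1,5] sigmatropic shift of hydrogen from a methyl group, cis to the carbonyl group, to the oxygen of an enone or enal, giving a dienol.

The single change between the two structures is the group on C6: the isopropyl member carries an isopropyl group there, and the pentafluorophenyl member carries a benzene ring bonded through one carbon, with fluorine on each of the other five ring carbons. The remainder of each reactant is identical. Each is an enone whose carbon-carbon double bond belongs to a five-membered carbon ring. Of the two alkene carbons, C1 carries the carbonyl carbon C6, which is double-bonded to O8, and C7 carries the methyl carbon C3, which bears the transferring hydrogen H3. In both reactions H3-C3 breaks and H3-O8 forms. Along the chain between C3 and O8 the drawn bonds change order: C3-C7 rises to a double bond, C7-C1 drops to a single bond, C1-C6 rises to a double bond and C6-O8 drops to a single bond. The changed group sits on C6, one of the atoms of that chain. C6 gains no new neighbour and loses none, and it stands next to O8, the atom that gains H3. The atoms of the group itself lie outside the chain, and none of their bonds changes. Each product is a dienol: C3 is a methylene end on C7, and C1 is double-bonded to C6, which bears the varied group and the hydroxyl group formed from O8 and the former H3.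

For either member a barrier is the height above the reactant at its lowest located minimum; one set of geometries, from B3LYP-D3(BJ)/def2-SVP, serves both kinds of energy, and the harmonic frequencies come from there too; which barrier is the lower is said only for gaps over 1.0 kcal/mol; every barrier below is computed at B3LYP-D3(BJ)/def2-SVP in the gas phase; zero-point-corrected means that the zero-point energy of the harmonic vibrations is added to the electronic energy. The isopropyl member's barrier stands at 29.2 kcal/mol and the pentafluorophenyl member's at 28.1 kcal/mol in electronic energy, a gap of 1.1 kcal/mol with the pentafluorophenyl member as the lower. In the zero-point-corrected energy, the isopropyl member has a barrier of 26.5 kcal/mol and the pentafluorophenyl member one of 25.4 kcal/mol; the gap is 1.1 kcal/mol, and the lower barrier is the pentafluorophenyl member's. The barriers move by -2.7 kcal/mol for the isopropyl member and by -2.7 kcal/mol for the pentafluorophenyl member between electronic energy and the zero-point-corrected energy: taken as the pentafluorophenyl member's barrier less the isopropyl member's, the gap is -1.1 kcal/mol before the change and after, the same to the tenth. Among 93 counted pairs that 86 reactions of the class form, by size, the median move is 2.6 kcal/mol for a barrier and 0.1 kcal/mol for a gap, and eight gaps of ten move by 0.1 kcal/mol or less; the order that is called in electronic energy, in 36 pairs, stands in the zero-point-corrected energy in 34, is turned round in none and is too close to call in 2; this pair is among those counted. With a further pair of the class in view, carry the gap over from electronic energy to the zero-point-corrected energy unchanged and allow 0.1 kcal/mol, which covers eight cases of ten; a single barrier is another matter: its median move, 2.6 kcal/mol, is at least twice the gap's, 0.1 kcal/mol; the 0.1 kcal/mol comes from the spread of the gaps' moves and says nothing of the error of the harmonic treatment. This pair's gap moves by 0.0 kcal/mol, within the allowance of 0.1 kcal/mol; and the order stands: the lower barrier is the pentafluorophenyl member's in electronic energy and in the zero-point-corrected energy.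

How often such an estimate holds was counted on some computed cases of the class; for further cases it may hold less often.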